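Student: How high is the barrier for opening this cyclopropanediol to the enol, and what does the saddle point look like?

Tutor: Let me begin with how a forecaster who saw only the drawings went about it. The forecaster pictured a ring opening joined to a shift of a hydrogen from one carbon to its neighbour. It reasoned that the ring bond would be all but severed at the top of the path. The forecaster thought that the two carbons of that bond would then carry radical-like character. It reasoned that the hydroxyl groups on both of them should stabilise that character through the oxygen lone pairs, and that the barrier should therefore be somewhat below that of the unsubstituted parent. For the geometry, the forecaster expected the two ring carbons to stand close to the separation that they have in the open product. The migrating hydrogen was expected roughly midway, and the forecaster thought that the forming bond to it would be stretched beyond a normal carbon-hydrogen bond. With the ring open and the hydrogen on its way, the forecaster judged that the transition state would be late.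

Now the structures themselves. The reactant is `O[C@H:8]1[CH2:4][C@H:3]1O`, a three-membered ring in which C8 and C3 each bear a hydroxyl group and C4 is the methylene carbon. The product is `O/[CH:8]=[CH:4]\[CH2:3]O`. To get there, C8-C3 breaks, C4-H4 breaks, and C3-H4 forms, while C8-C4 rises to a double bond. The reacting atoms C8, C4, H4 and C3 form a ring of four atoms at the transition state.

Take the ring bond as the opening question. In the optimised structures we find C8-C3 measuring 1.50 Å at the reactant end of the path and C8-C3 measuring 1.58 Å at the transition state. On this distance, the forecast of 2.35 Å for C8-C3 came out 0.77 Å too long.

Next the hydrogen. It starts with C4-H4 measuring 1.09 Å at the reactant end of the path, and at the saddle point C4-H4 at the transition state, 1.64 Å, is longer than C3-H4, 1.16 Å. The product has C3-H4 measuring 1.11 Å at the product end of the path. The blind forecast of 1.45 Å for C3-H4 at the transition state came out 0.29 Å too long.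

How far has each bond come? A word on the measure: the bond orders are of Wiberg's kind, in the IAO basis and the charges are IAO charges, at B3LYP-D3(BJ)/def2-SVP. By that measure C4-H4 has made 80% of its change in bond order at the transition state, and C3-H4 has made 78% of its change in bond order. For the ring bond, C8-C3 has made 11% of its change in bond order. The saddle point also has a C8-C4 bond order of 1.16. The vibration that carries the molecule across is a single imaginary frequency of 455i cm-1, and C4-H4 makes up 89% of the stretching of the three forming and breaking bonds in the imaginary mode. Over the whole set, the three forming and breaking bonds have made 57% of their change in bond order on average at the transition state. As to where the saddle point lies on the path, the blind forecast that the transition state would be late does not hold: the transition state is central.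

That leaves the energies, and the convention comes with them: the level is M06-2X/def2-TZVP//B3LYP-D3(BJ)/def2-SVP in the gas phase and the energies are given in electronic energy, unless something else is named; a barrier is counted from the minimum at the reactant end of the path. The step as a whole has a reaction energy of -10.6 kcal/mol in electronic energy between the minima at the two ends of the path at M06-2X/def2-TZVP//B3LYP-D3(BJ)/def2-SVP in the gas phase. For the climb out of the reactant minimum, the barrier in electronic energy above the minimum at the reactant end of the path in the gas phase, always with the saddle point and the minima on both sides as optimised at B3LYP-D3(BJ)/def2-SVP, comes to 65.5 kcal/mol at B3LYP-D3(BJ)/def2-SVP, 63.4 kcal/mol at ωB97M-V/def2-TZVP and 66.4 kcal/mol at M06-2X/def2-TZVP. Concerning that height, the blind forecast of 58.0 kcal/mol for the barrier in electronic energy above the minimum at the reactant end of the path at M06-2X/def2-TZVP//B3LYP-D3(BJ)/def2-SVP in the gas phase came out 8.4 kcal/mol too low.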